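How far does the barrier of this step differ between two kinds of calculation on one set of geometries, and what allowance does that leave for a next step of its class? A tert-butyl group and an aminovinyl arm sit side by side on the imine carbon of the reactant, as drawn in `[H]/N=[C:5](/[CH:7]=[CH:6]\N)[C:1](C)(C)[CH3:4]>>C[C:1](C)=[CH2:4].N=[C:5]=[CH:7][CH2:6]N`. What changes in this step is this: a carbon-hydrogen bond forms, a carbon-carbon bond breaks, a carbon-hydrogen bond breaks, two carbon-carbon single bonds become double bonds and a carbon-carbon double bond becomes a single bond; the class of this step holds steps that start from one molecule, taken from two public data sets and computed anew, that share one pattern of such changes with it. The class takes in which changing bonds share an atom and leaves out all else in a structure; in size the members go up to 10 non-hydrogen atoms. The reactant, `[H]/N=[C:5](/[CH:7]=[CH:6]\N)[C:1](C)(C)[CH3:4]`, is an open-chain unsaturated imine. C5 is the imine carbon: it bears the nitrogen with its hydrogen, the quaternary carbon C1 and the alkenyl carbon C7. C7 is double-bonded to C6, and C6 carries an amino group. C1 carries two methyl groups besides the methyl carbon C4, and C4 holds the hydrogen H4. C4-H4 breaks and C6-H4 forms. C1-C5 breaks. C1-C4 rises to a double bond, C5-C7 rises to a double bond and C7-C6 drops to a single bond. At the saddle point the reacting atoms C1, C4, H4, C6, C7 and C5 form a ring of six atoms. The products are the alkene `[CH2:4]=[C:1](C)C` and the ketenimine `N=[C:5]=[CH:7][CH2:6]N`, in which C5 bears two double bonds and C6 is a saturated carbon with the former H4, another hydrogen and the amino group. Counted from the minimum at the reactant end of the path: electronic energies, gas phase, geometries from B3LYP-D3(BJ)/def2-SVP throughout. +6.4 kcal/mol: by so much this step's barrier moves from B3LYP-D3(BJ)/def2-SVP, 65.7 kcal/mol, to ωB97M-V/def2-TZVP, 72.1 kcal/mol. The 50 steps of its class computed alike show +6.9 kcal/mol in the median for that change, eight of ten between +5.2 kcal/mol and +10.1 kcal/mol: this step lies inside that span. For a next step of this class computed alike, add the class's median to its barrier at B3LYP-D3(BJ)/def2-SVP and allow 3.2 kcal/mol either way for the barrier at ωB97M-V/def2-TZVP: the sum lay that near in eight of ten or more of the steps counted. If nothing is added, this step's barrier at B3LYP-D3(BJ)/def2-SVP is 6.4 kcal/mol off the one at ωB97M-V/def2-TZVP; adding the median gives 72.6 kcal/mol and leaves 0.5 kcal/mol: within the allowance. This step belongs to the 50 steps counted.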